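Notes to self on one case. The forecaster could see the structures, the bonds that change, the level and the medium. It could not see any energy, any distance or any bond order from the path. Here is the step as it was drawn for it: `COC(=O)c1ccc(-c2ccc(-[c:6]3[n:8][s:7][c:3](=O)[o:1]3)o2)cc1>>COC(=O)c1ccc(-c2ccc([C:6]#[N+:8][S-:7])o2)cc1.O=[C:3]=[O:1]`.

The step drawn here, read from left to right, is a loss of carbon dioxide from a 1,3,4-oxathiazol-2-one to a nitrile sulfide.

Reading the drawing slowly. The oxathiazolone ring of the reactant has five members. Going round it: C6 to N8, N8 to S7, S7 to C3, C3 to O1, and O1 back to C6. C3 also bears a carbonyl oxygen. C6 carries a furan ring, and the furan carries a benzene ring with the ester group at its far end. Two bonds break, C6-O1 and S7-C3, so the ring comes apart at two places. C3, O1 and the carbonyl oxygen leave as carbon dioxide, and C3-O1 rises to a double bond. C6, N8 and S7 stay on the aryl side as the nitrile sulfide. C6-N8 ends there as a triple bond, with a formal plus on N8 and a formal minus on S7. The furan, the benzene ring and the ester group are drawn alike on both sides.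

Now the forecaster's line of thought. The forecaster reasoned that the gain from forming carbon dioxide would be offset by a high-energy nitrile sulfide on the other side. It reasoned that the ring would have to stretch considerably before the new pi systems could be established. The forecaster expected the furan on C6 to delocalise the developing dipole and to lower the barrier somewhat. The forecaster concluded with one figure for the barrier from that balance. On the geometry, the forecaster reasoned that S7-C3 would begin longer and weaker than C6-O1. It also thought that sulfur would tolerate developing negative charge well. The forecaster expected S7-C3 to be stretched further at the saddle point, with C6-O1 still partly bonded. Both bonds should be only partway to rupture and the carbon dioxide unit should still be bent, and the forecaster pictured a transition state midway between reactant and products.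

Now the calculation. One convention for all that comes: energies are given in electronic energy at ωB97M-V/def2-TZVP//B3LYP-D3(BJ)/def2-SVP in the gas phase, unless something else is named, and a barrier is counted from the reactant at its lowest located minimum.

The overall step comes with a reaction energy in electronic energy between the separate, relaxed molecules of the two sides at ωB97M-V/def2-TZVP//B3LYP-D3(BJ)/def2-SVP in the gas phase that comes to 22.1 kcal/mol. And how high is the pass on the way there? The calculation gives a barrier in electronic energy above the reactant at its lowest located minimum at ωB97M-V/def2-TZVP//B3LYP-D3(BJ)/def2-SVP in the gas phase that comes to 43.6 kcal/mol. The blind forecast of 31.0 kcal/mol for the barrier in electronic energy above the reactant at its lowest located minimum at ωB97M-V/def2-TZVP//B3LYP-D3(BJ)/def2-SVP in the gas phase lies 12.6 kcal/mol under the calculated value.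

The optimised saddle point has a single imaginary frequency of 442i cm-1, and the path runs in one stage.

Next, the geometry, one bond at a time. The carbon-oxygen bond of the ring goes with a C6-O1 distance of 1.37 Å at the reactant end of the path and a C6-O1 distance of 2.03 Å at the transition state. The forecast of 1.95 Å for C6-O1 is 0.08 Å shorter than the calculated value and counts as a hit. For the sulfur-carbon bond the optimised structures have an S7-C3 distance of 1.79 Å at the reactant end of the path and an S7-C3 distance of 2.22 Å at the transition state. The forecast of 2.45 Å for S7-C3 is 0.23 Å longer than the calculated value.

Then the electronic side, with the yardsticks named once: charges are IAO charges and bond orders are Wiberg bond orders in the IAO basis, at B3LYP-D3(BJ)/def2-SVP. The bond order of C6-O1 at the transition state, 0.28, is smaller than that of S7-C3, 0.51. Inside the two fragments the saddle point shows a C6-N8 bond order of 2.20 at the transition state and a C3-O1 bond order of 1.55.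

Atom by atom, the carbon of the leaving unit carries 0.37 e on C3 at the reactant end of the path and 0.52 e on C3 at the transition state. Its ring oxygen carries -0.30 e on O1 at the reactant end of the path and -0.42 e on O1 at the transition state. On the other fragment, sulfur carries 0.35 e on S7 at the reactant end of the path and 0.10 e on S7 at the transition state.

What about the motion across the saddle point? Of the stretching of the two breaking bonds in the imaginary mode, C6-O1 makes up 59%. The step comes with a synchronicity of 0.82 at the transition state.

How far has each bond come? C6-O1 has covered 73% of the way to its product bond order at the transition state, and S7-C3 has covered 51% of the way to its product bond order. At the transition state, S7-C3 is less advanced than C6-O1. The forecaster's guess that S7-C3 would be stretched further does not hold. On average the two breaking bonds stand at 62% of their change in bond order at the transition state. The blind forecast that the transition state would be central does not hold: the saddle point is late.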